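`C=[C:5]1[C:1](=O)[N:4](C)[C:2]1=C`

Look at the ring of reacting atoms at the saddle point: it has four atoms, C1, C5, C2 and N4. Where do you find them in the reactant? Draw `C=[C:5]1[C:2](=C)[N:4](C)[C:1]1=O`. C1 is bonded to C5 and to N4, and C2 is bonded to N4 and to C5. C1 carries the carbonyl oxygen, N4 carries the methyl group, and C2 and C5 each carry a methylene end.

What has to happen to give `C[N:4]=[C:1]=O` and `C=[C:5]=[C:2]=C`? Read the products atom by atom. N4 stays bonded to C1, and C2 stays bonded to C5. C1-C5 breaks, and N4-C2 breaks. N4-C1 rises to a double bond, and C2-C5 rises to a double bond. One molecule becomes two.

The saddle point and the minima on both sides were optimised at B3LYP-D3(BJ)/def2-SVP, the geometry's own level. Every other level here is a single point on those geometries. So you have two open questions. How high is the barrier for this step, and how far does the number differ from level to level?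

You need the convention for the energies now: barriers are counted from the minimum at the reactant end of the path; unless something else is named they are given in electronic energy, in the gas phase, at B3LYP-D3(BJ)/def2-SVP.

What does the dispersion term do to the barrier here? At B3LYP-D3(BJ)/def2-SVP, in electronic energy, the D3(BJ) dispersion term moves the barrier, counted from the minimum at the reactant end of the path, by 0.2 kcal/mol, which counts as about the same. And what happens on going to M06-2X/def2-TZVP? Set against B3LYP-D3(BJ)/def2-SVP, M06-2X/def2-TZVP//B3LYP-D3(BJ)/def2-SVP raises the barrier, counted from the minimum at the reactant end of the path, by 1.4 kcal/mol, both in electronic energy in the gas phase. What about ωB97M-V/def2-TZVP? Set against B3LYP-D3(BJ)/def2-SVP, ωB97M-V/def2-TZVP//B3LYP-D3(BJ)/def2-SVP raises the barrier, counted from the minimum at the reactant end of the path, by 2.9 kcal/mol, both in electronic energy in the gas phase.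

You have the shifts. How high is the barrier itself? With the saddle point and the minima on both sides kept as optimised at B3LYP-D3(BJ)/def2-SVP, the barrier in electronic energy above the minimum at the reactant end of the path in the gas phase comes to 74.6 kcal/mol at B3LYP-D3(BJ)/def2-SVP, 74.4 kcal/mol at B3LYP/def2-SVP, 76.0 kcal/mol at M06-2X/def2-TZVP and 77.5 kcal/mol at ωB97M-V/def2-TZVP.

Now the reaction energies. The calculation arrives at a reaction energy of 33.8 kcal/mol in electronic energy between the minima at the two ends of the path at B3LYP-D3(BJ)/def2-SVP in the gas phase. Next comes a reaction energy of 32.2 kcal/mol in electronic energy between the minima at the two ends of the path at B3LYP/def2-SVP//B3LYP-D3(BJ)/def2-SVP in the gas phase. Then comes a reaction energy of 32.1 kcal/mol in electronic energy between the minima at the two ends of the path at M06-2X/def2-TZVP//B3LYP-D3(BJ)/def2-SVP in the gas phase. The fourth level brings a reaction energy of 36.1 kcal/mol in electronic energy between the minima at the two ends of the path at ωB97M-V/def2-TZVP//B3LYP-D3(BJ)/def2-SVP in the gas phase.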